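`C[C:2](=[CH:3]/O)/[C:9](N)=[CH:8]/N`

Four carbon atoms carry every change in this step, C2, C3, C8 and C9, and at the saddle point they make up a ring of four atoms. The open-chain reactant is `C[C:2](=[CH:3]/O)/[C:9](N)=[CH:8]/N`. In it C3 bears the hydroxyl group and is drawn with a double bond to C2, which carries the methyl group. C2 is joined to C9, which bears an amino group, and C9 is drawn with a double bond to C8, the carbon with the other amino group.

What has to happen to reach `C[C:2]1=[C:9](N)[CH:8](N)[CH:3]1O`? C3-C8 forms and closes the chain. C2-C3 drops to a single bond, and C9-C8 drops to a single bond as well. C9-C2 rises to a double bond. That is all the drawing tells; it is silent on the cost.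

Before any height is quoted, a sceptic asks what kind of number it is and where the structures came from. The saddle point and the minima on both sides were optimised at B3LYP-D3(BJ)/def2-SVP, and what follows is electronic energy at B3LYP-D3(BJ)/def2-SVP in the gas phase wherever nothing else is named, with each barrier counted from the minimum at the reactant end of the path. The two other levels are single points on those same structures.

Two things are then open. How high is the climb from the open chain to the four-membered saddle point? And how much does that height depend on the level that evaluates it?

For the heights, the calculation gives the following: on the geometries optimised at B3LYP-D3(BJ)/def2-SVP, the saddle point's and those of the minima on both sides, the barrier in electronic energy above the minimum at the reactant end of the path in the gas phase comes to 42.3 kcal/mol at M06-2X/def2-TZVP, 41.1 kcal/mol at ωB97M-V/def2-TZVP and 40.5 kcal/mol at B3LYP-D3(BJ)/def2-SVP.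

Where does the closed ring stand against the open chain? At the level of the geometries the calculation gives a reaction energy of 7.7 kcal/mol in electronic energy between the minima at the two ends of the path at B3LYP-D3(BJ)/def2-SVP in the gas phase. The first single-point level yields a reaction energy of 5.9 kcal/mol in electronic energy between the minima at the two ends of the path at M06-2X/def2-TZVP//B3LYP-D3(BJ)/def2-SVP in the gas phase. The second yields a reaction energy of 3.6 kcal/mol in electronic energy between the minima at the two ends of the path at ωB97M-V/def2-TZVP//B3LYP-D3(BJ)/def2-SVP in the gas phase.

What remains is the movement of the barrier against the level of the geometries, one functional at a time. By the calculation, going from B3LYP-D3(BJ)/def2-SVP to M06-2X/def2-TZVP//B3LYP-D3(BJ)/def2-SVP, in electronic energy in the gas phase, raises the barrier, counted from the minimum at the reactant end of the path, by 1.9 kcal/mol. For the other functional, going from B3LYP-D3(BJ)/def2-SVP to ωB97M-V/def2-TZVP//B3LYP-D3(BJ)/def2-SVP, in electronic energy in the gas phase, moves the barrier, counted from the minimum at the reactant end of the path, by 0.7 kcal/mol, which counts as about the same.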